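How far apart do the two computed barriers of the step `CC(=O)/[CH:5]=[N+:8](/C)[O-:6].CO[C:1]#[C:3]C>>CO[C:1]1=[C:3](C)[C@@H:5](C(C)=O)[N:8](C)[O:6]1` stand, where does that gap lie among steps of its class, and what allowance does a next step of the class need? C5 of the nitrone `CC(=O)/[CH:5]=[N+:8](/C)[O-:6]` bears an acetyl group and a hydrogen and is doubly bonded to N8, which carries a methyl group, the positive formal charge and O6 with the negative formal charge. In the alkyne `CO[C:1]#[C:3]C`, C1 bears a methoxy group and C3 a methyl group, and a triple bond joins these two carbons. As drawn, from left to right, this step is a 1,3-dipolar cycloaddition of a nitrone to an alkyne. The ends of the chain C5, N8, O6 attach to the two alkyne carbons: C5-C3 forms at one end and O6-C1 forms at the other. C5-N8 drops to a single bond, and C3-C1 becomes a double bond. The new ring of the product `CO[C:1]1=[C:3](C)[C@@H:5](C(C)=O)[N:8](C)[O:6]1` has five members, O6, C1, C3, C5 and N8; N8 and O6 carry no formal charge there, and C5 is a stereocentre bearing its hydrogen and acetyl group.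

Counted from the complex of the two partners: electronic energies, gas phase, geometries from B3LYP-D3(BJ)/def2-SVP throughout. The barrier of this step: 19.1 kcal/mol at M06-2X/def2-TZVP; 17.5 kcal/mol at ωB97M-V/def2-TZVP; the move, -1.6 kcal/mol. The moves of 55 steps computed alike in its class have the median -1.4 kcal/mol; eight of ten moves range from -2.1 kcal/mol to -1.0 kcal/mol: this step lies inside that span. The class's median added to the barrier at M06-2X/def2-TZVP estimates the barrier at ωB97M-V/def2-TZVP for a next step computed alike, 0.7 kcal/mol being the allowance: it held in eight of ten or more of these steps. Before anything is added, this step's two barriers stand 1.6 kcal/mol apart; counting the median in, the sum is 17.7 kcal/mol, the distance 0.2 kcal/mol: within the allowance. The 55 steps counted include this step.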